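Start with what sits on the reacting atoms. The first molecule, `[CH2:9]=[N+:4]=[N-:2]`, is a chain of three atoms: the methylene carbon C9, the central nitrogen N4 with a formal positive charge, and the terminal nitrogen N2 with a formal negative charge. The second, `CS/[CH:3]=[CH:5]/C`, is an alkene in which C3 carries a methylthio group and C5 carries a methyl group, the two groups drawn on opposite sides of the double bond. Each alkene carbon also has one hydrogen.

The product `CS[C@@H:3]1[N:2]=[N:4][CH2:9][C@H:5]1C` tells how the two are joined. C9-C5 forms and N2-C3 forms, so the carbon end of the three-atom chain goes to the methyl-bearing carbon and the nitrogen end goes to the sulfur-bearing carbon. C5-C3 drops to a single bond, and C9-N4 drops to a single bond as well. The formal charges are gone in the product, where N2 and N4 share a double bond. The methylthio group and the methyl group end up on neighbouring ring carbons, both now stereocentres.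

At the saddle point the reacting atoms C9, N4, N2, C3 and C5 form a ring of five atoms. That saddle point, along with the minima on both sides, was optimised at B3LYP-D3(BJ)/def2-SVP in the gas phase; the other levels are energy evaluations on those same structures.

For somebody who wants to quote a barrier for this cycloaddition, the open questions are plain ones. How high is the barrier at the level of the geometry? What does a change of level do to that number, and by how much? A word on bookkeeping comes before any energy: barriers are counted from the separated molecules; unless something else is named they are given in electronic energy, in the gas phase, at B3LYP-D3(BJ)/def2-SVP.

The shifts come before the barriers themselves, taking the levels in turn, beginning with the one that keeps the same family name. The calculation finds that, in electronic energy in the gas phase, the change from B3LYP-D3(BJ)/def2-SVP to B3LYP/6-31G(d)//B3LYP-D3(BJ)/def2-SVP raises the barrier, counted from the separated molecules, by 5.2 kcal/mol. Next comes the level that keeps the method of the geometry and exchanges only the basis set: in electronic energy in the gas phase, the change from B3LYP-D3(BJ)/def2-SVP to B3LYP-D3(BJ)/def2-TZVP//B3LYP-D3(BJ)/def2-SVP raises the barrier, counted from the separated molecules, by 2.2 kcal/mol. For the remaining level, in electronic energy in the gas phase, the change from B3LYP-D3(BJ)/def2-SVP to ωB97X-D/def2-TZVP//B3LYP-D3(BJ)/def2-SVP raises the barrier, counted from the separated molecules, by 5.9 kcal/mol.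

What are the barriers themselves, then, one level beside the other? Computed for this one saddle point, on the geometries optimised at B3LYP-D3(BJ)/def2-SVP, the saddle point's and those of the minima on both sides, the barrier in electronic energy above the separated molecules in the gas phase comes to 13.3 kcal/mol at B3LYP-D3(BJ)/def2-SVP, 18.5 kcal/mol at B3LYP/6-31G(d), 15.4 kcal/mol at B3LYP-D3(BJ)/def2-TZVP and 19.2 kcal/mol at ωB97X-D/def2-TZVP.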